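`CC(=O)N[c:3]1nc[cH:5][n:2][n:7]1.Clc1ccc([C:1]#[CH:8])cc1`

Start with your list of bonds: C3-C8 and C5-C1 have to form, and C3-N7 and N2-C5 have to break, in the step written `CC(=O)N[c:3]1nc[cH:5][n:2][n:7]1.Clc1ccc([C:1]#[CH:8])cc1>>CC(=O)N[c:3]1nc[cH:5][c:1](-c2ccc(Cl)cc2)[cH:8]1.[N:2]#[N:7]`. What stands on the left? You have a six-membered ring, `CC(=O)N[c:3]1nc[cH:5][n:2][n:7]1`, with three ring nitrogens. N2 and N7 are neighbours, N7 is bonded to C3, and N2 is bonded to C5. C3 also carries the acetylamino group, and C5 carries a hydrogen. Beside this ring stands `[CH:8]#[C:1]c1ccc(Cl)cc1`, where C1 holds the chlorophenyl ring and C8 holds a hydrogen. Now pair the atoms up. C8 joins C3 and C1 joins C5, and the alkyne carbons C1 and C8 take the place of N2 and N7 in the ring. That gives `CC(=O)Nc1cc(-c2ccc(Cl)cc2)ccn1`, a six-membered ring with one ring nitrogen, while N2 and N7 leave as `N#N`. Where on the way does the saddle point lie, in what order do these bonds move, and how high is the climb? Those are your open questions for today.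

As drawn, from left to right, this step is a Diels-Alder reaction of a triazine or pyridazine with an alkyne in which dinitrogen leaves in the same kinetic step. From the saddle point the path followed at this level leads down to the aromatic ring and dinitrogen and passes the bicyclic adduct's geometry without stopping at a minimum.

Note for your margin that the level is B3LYP-D3(BJ)/def2-SVP in the gas phase, the energies are given in electronic energy and a barrier is counted from the complex of the two partners, unless something else is named. In the same way, the charges are IAO charges and the bond orders are of Wiberg's kind, in the IAO basis.

Where does the transition state lie? 17% of the stretch of the path in which the bonds change lies before the transition state. Keep your eye on C3-C8 and C5-C1 there, and on the two bonds in the ring: once 17% of the stretch of the path in which the bonds change lies behind, the electronic energy at B3LYP-D3(BJ)/def2-SVP in the gas phase has come to 34.9 kcal/mol above the complex of the two partners; C3-C8 measures 2.08 Å (bond order 0.39), C5-C1 measures 2.16 Å (0.35), C3-N7 measures 1.41 Å (1.14), N2-C5 measures 1.38 Å (1.24). The climb to this saddle point comes out as a barrier of 34.9 kcal/mol above the complex of the two partners, in electronic energy at B3LYP-D3(BJ)/def2-SVP in the gas phase. Beside it stands a barrier of 34.7 kcal/mol above the complex of the two partners, in electronic energy at ωB97M-V/def2-TZVP//B3LYP-D3(BJ)/def2-SVP in the gas phase.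

How far have the four bonds moved by then? The four forming and breaking bonds have made 21% of their change in bond order at the transition state, on average: by that measure (under 40% early, over 60% late) it is early; where it lies on the way, in per cent of the stretch, is another measure. And the two breaking bonds, which of them has come further? N2-C5 and C3-N7 are about equally far along at the transition state.

Do the bonds change together or one after the other? Along the path C3-C8 changes before C3-N7, and along the path C5-C1 changes before N2-C5. Within each pair, along the path C3-C8 and C5-C1 change together, and along the path N2-C5 and C3-N7 change together. The path runs in two stages through a single transition state, with no minimum between them. For the new bonds, C3-C8 reaches half of its change at 27% of the stretch of the path in which the bonds change, and C5-C1 reaches half of its change at 29% of that stretch. For the breaking bonds, C3-N7 reaches half of its change at 72% of that stretch, and N2-C5 reaches half of its change at 72% of that stretch.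

Go on along the path, and keep C3-N7 and N2-C5 in view, with C3-C8 and C5-C1 beside them: once 75% of the stretch of the path in which the bonds change lies behind, the electronic energy at B3LYP-D3(BJ)/def2-SVP in the gas phase has come to 8.0 kcal/mol below the complex of the two partners; C3-C8 measures 1.48 Å (bond order 1.08), C5-C1 measures 1.48 Å (1.07), C3-N7 measures 1.77 Å (0.60), N2-C5 measures 1.71 Å (0.66). From the point at 75% of that stretch the energy has 78.5 kcal/mol yet to fall to the minimum at the product end of the path. The whole step comes to a reaction energy of -86.5 kcal/mol between the minima at the two ends of the path, in electronic energy at B3LYP-D3(BJ)/def2-SVP in the gas phase.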